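Take the step as drawn, `CC(C)[CH2:7][NH2:1].N=[C:6]=[NH:2]>>[H]/[N:1]=[CH:7]\C(C)C.[H]/N=[CH:6]\[NH2:2]`, and read off what sits on the reacting atoms: C7 carries two hydrogens, the nitrogen N1 and an isopropyl group, and N1 carries two hydrogens. The class of this step gathers steps that start from two molecules, drawn from a public data set and recomputed alike, in each of which, as here, a carbon-hydrogen bond forms, a hydrogen-nitrogen bond forms, a carbon-hydrogen bond breaks, a hydrogen-nitrogen bond breaks, a carbon-nitrogen single bond becomes a double bond and a carbon-nitrogen double bond becomes a single bond. The class takes in which changing bonds share an atom and leaves out all else in a structure; in size the members go up to 9 non-hydrogen atoms. What are the two molecules? On the left stands isobutylamine, a primary amine, beside the parent carbodiimide, whose central carbon C6 is doubly bonded to N2 and to a second nitrogen, each nitrogen with one hydrogen. Where does each hydrogen go? H7 passes from C7 to C6: C7-H7 breaks and C6-H7 forms. H1 passes from N1 to N2: N1-H1 breaks and N2-H1 forms. And the heavy atoms? C7-N1 rises to a double bond, and N2-C6 drops to a single bond. What do the reacting atoms look like at the saddle point? There they form a ring of six atoms: C7, H7, C6, N2, H1 and N1. What is new on the right? You get an imine, with C7 bearing one hydrogen beside its isopropyl group and N1 bearing one hydrogen, and you get formamidine, with C6 bearing a hydrogen and N2 bearing two. Electronic energies in the gas phase, barriers from the separated molecules; both levels on geometries from B3LYP-D3(BJ)/def2-SVP. The barrier of this step: 39.1 kcal/mol at B3LYP/def2-SVP; 33.5 kcal/mol at B3LYP-D3(BJ)/def2-SVP; the move, -5.6 kcal/mol. Eight of ten of the 33 steps of its class computed alike show a move between -6.7 kcal/mol and -4.8 kcal/mol, with a median of -5.6 kcal/mol: this step lies inside that span. What carries over to a next step computed alike is the barrier at B3LYP/def2-SVP plus the class's median, with an allowance of 1.1 kcal/mol, as an estimate of the barrier at B3LYP-D3(BJ)/def2-SVP: in the class itself that held for eight of ten or more of the steps. This step itself: 39.1 kcal/mol at B3LYP/def2-SVP against 33.5 kcal/mol at B3LYP-D3(BJ)/def2-SVP, 5.6 kcal/mol apart; with the median added 33.5 kcal/mol, 0.0 kcal/mol apart: within the allowance. This step is one of the 33 steps counted.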